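Question: for the shift of the carboxyl group from nitrogen to carbon in `C/[CH:2]=[C:8](\C)[N:3](C)[C:7](=O)O`, how high is the barrier, and how does the number differ from one level of theory to the next?

Answer. The bond C7-C2 forms and the bond N3-C7 breaks. In the reactant `C/[CH:2]=[C:8](\C)[N:3](C)[C:7](=O)O` the carboxyl carbon C7 is bonded to N3, N3 is bonded to C8, and C8 carries a double bond to C2. In the product `C[CH:2]([C:7](=O)O)/[C:8](C)=[N:3]/C` C7 is bonded to C2. Along the way C8-C2 drops to a single bond, and N3-C8 rises to a double bond. The carboxyl group thus travels across the unit N3, C8, C2 from one end to the other, and at the saddle point the reacting atoms C7, N3, C8 and C2 form a ring of four atoms.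

The saddle point and the minima on both sides were optimised at B3LYP-D3(BJ)/def2-SVP; every other level is a single point on those geometries. A convention is needed for the energies: unless something else is named, an energy here is an electronic energy at B3LYP-D3(BJ)/def2-SVP in the gas phase, and a barrier is counted from the minimum at the reactant end of the path.

How high is the climb at the geometry's own level, and what is the energy balance of the step? The optimised structures give a 53.0 kcal/mol barrier in electronic energy above the minimum at the reactant end of the path at B3LYP-D3(BJ)/def2-SVP in the gas phase. The two end points are separated by a reaction energy of 6.8 kcal/mol in electronic energy between the minima at the two ends of the path at B3LYP-D3(BJ)/def2-SVP in the gas phase.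

What does the next level give for the same structures? The single points yield a 53.5 kcal/mol barrier in electronic energy above the minimum at the reactant end of the path at M06-2X/def2-TZVP//B3LYP-D3(BJ)/def2-SVP in the gas phase. Beside it stands a reaction energy of 5.7 kcal/mol in electronic energy between the minima at the two ends of the path at M06-2X/def2-TZVP//B3LYP-D3(BJ)/def2-SVP in the gas phase. As for the shift, in electronic energy in the gas phase, the change from B3LYP-D3(BJ)/def2-SVP to M06-2X/def2-TZVP//B3LYP-D3(BJ)/def2-SVP moves the barrier, counted from the minimum at the reactant end of the path, by 0.5 kcal/mol, which counts as about the same.

And the third level? Here the calculation finds a 51.9 kcal/mol barrier in electronic energy above the minimum at the reactant end of the path at ωB97M-V/def2-TZVP//B3LYP-D3(BJ)/def2-SVP in the gas phase. With it comes a reaction energy of 4.2 kcal/mol in electronic energy between the minima at the two ends of the path at ωB97M-V/def2-TZVP//B3LYP-D3(BJ)/def2-SVP in the gas phase. In electronic energy in the gas phase, the change from B3LYP-D3(BJ)/def2-SVP to ωB97M-V/def2-TZVP//B3LYP-D3(BJ)/def2-SVP lowers the barrier, counted from the minimum at the reactant end of the path, by 1.1 kcal/mol.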